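In `FC(F)(F)[C:1]1=[C:8](c2ccccc2Cl)[C@@H:7]2CC[C@H:6]1[C:2]2=[O:3]>>[O+:3]#[C-:2].FC(F)(F)[C:1]1=[CH:6]CC[CH:7]=[C:8]1c1ccccc1Cl` no new bond forms between atoms that were apart, and two bonds have to break, C7-C2 and C6-C2. What do you see in the reactant, `FC(F)(F)[C:1]1=[C:8](c2ccccc2Cl)[C@@H:7]2CC[C@H:6]1[C:2]2=[O:3]`? Start at C2, the carbonyl carbon: it carries O3 and is bonded to C6 and C7, and to nothing else. C6 and C7 are the two bridgehead carbons, each with one hydrogen. Two links run between them: one through two methylene carbons, the other through C1 and C8, which share a double bond. C2 is therefore a one-carbon bridge across a six-membered ring made of C1, C8, C7, the two methylene carbons and C6.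

Where are the substituents? The trifluoromethyl group stands on C1, and C8 bears a phenyl ring with a chlorine on the carbon next to the point of attachment.

Now take C2 and O3 out of the drawing. What has to happen to the six-membered ring? C6 and C7 have each lost a bond, and the drawn product settles this: C1-C6 rises to a double bond, C7-C8 rises to a double bond, and C8-C1 drops to a single bond. The ring survives as a cyclohexadiene, `FC(F)(F)[C:1]1=[CH:6]CC[CH:7]=[C:8]1c1ccccc1Cl`, still carrying the trifluoromethyl group on C1 and the chlorinated phenyl ring on C8. C2 and O3 leave as carbon monoxide, `[C-:2]#[O+:3]`, drawn with a triple bond, a formal minus on C2 and a formal plus on O3. One molecule has become two.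

How high is the barrier to all this?

Each number in a solvent rests on single points at the gas-phase geometries, in electronic energy at B3LYP-D3(BJ)/def2-SVP, and is set against the gas phase; the barrier is counted from the minimum at the reactant end of the path; up to 0.5 kcal/mol counts as about the same. Breaking C7-C2 and C6-C2 in this step meets, in the calculation, a barrier of 35.1 kcal/mol in the gas phase. For acetonitrile, the conductor-like model raises the barrier by 1.1 kcal/mol; SMD raises it by 2.2 kcal/mol. For toluene, the conductor-like model raises the barrier by 0.7 kcal/mol; SMD raises it by 1.9 kcal/mol. In the conductor-like model the barrier comes out about the same in acetonitrile and in toluene: 0.4 kcal/mol apart. Back to the skeleton: C2 is bonded to C6, C7 and O3 in the reactant, and to O3 alone in the departing molecule. By charge is meant the IAO charge. The labelled atoms are C1, C2, O3, C6, C7 and C8 as drawn: C7-C2 and C6-C2 break at C2, C7-C8 and C1-C6 rise to double bonds, C8-C1 drops to a single bond, and C2-O3 goes from a double to a triple bond. At the transition state the labelled atoms bear 0.44 e less charge, signs aside, than at the reactant end of the path. In every 100 steps computed alike whose labelled atoms bear over 0.10 e less charge, signs aside, at the transition state, acetonitrile in the conductor-like model lowers the barrier in 31, raises it in 34 and leaves it about the same in 35: this step belongs to the 34 with the higher barrier; in SMD acetonitrile raises this step's barrier.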